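Student: How close can somebody come to the barrier and the transition-state geometry of this ring closure from the drawings alone?

Let me begin with what the forecaster could see. It had the two drawn reactants, the drawn product, the list of bonds that change, and the method that the answer refers to. It saw no energy, no distance and no bond order. The whole reaction is `C[C:5](=[O:10])[CH:7]=[C:3]=[O:8].C[Si](C)(C)[C:6]#[CH:9]>>C[Si](C)(C)[c:6]1[o:10][c:5](C)[cH:7][c:3](=[O:8])[cH:9]1`. To fix the names, partner A is `C[C:5](=[O:10])[CH:7]=[C:3]=[O:8]`, which bears C3, C5, C7, O8 and O10, and partner B is `[CH:9]#[C:6][Si](C)(C)C`, which bears C6 and C9. On the drawing, the chain O10, C5, C7, C3 supplies four atoms of the new ring, and C6 and C9 supply the other two. C6 carries the trimethylsilyl group, while C9 carries only a hydrogen. O10-C6 forms and C3-C9 forms, and the product is a six-membered ring in which O8 stays outside as a carbonyl oxygen.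

Now the reasoning. The forecaster reasoned that C3 is strongly electrophilic, so that the carbon-carbon bond should run in front of the carbon-oxygen bond. It thought that the silyl group would push the trailing oxygen-carbon distance out further and would add something to the barrier. The forecaster judged an alkyne to be a weaker two-atom partner than an alkene, which should also add to the barrier. The forecaster expected a strong release of energy on forming the conjugated ring, so the saddle point should lie early. In the forecaster's view the carbon-carbon contact would be partly made there, and the oxygen-carbon contact would still be long.

Geometry comes next. For the carbon-carbon contact the optimised saddle point has C3-C9 measuring 1.97 Å at the transition state, against C3-C9 measuring 1.47 Å at the product end of the path. On that distance, the blind forecast of 2.10 Å for C3-C9 at the transition state was 0.13 Å too long, which counts as a hit. The oxygen-carbon contact is the other one to ask about, and here the structure shows O10-C6 measuring 2.38 Å, to be set beside O10-C6 measuring 1.37 Å at the product end of the path. The blind forecast of 2.75 Å for O10-C6 at the transition state was 0.37 Å too long.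

How far has the bonding itself come at that point? A word on the yardstick: the charges are IAO charges and the bond orders are of Wiberg's kind, in the IAO basis, at B3LYP-D3(BJ)/def2-SVP. By that yardstick C3-C9 has covered 38% of the way to its product bond order at the transition state, and O10-C6 has covered 13% of the way to its product bond order. For the pair as a whole, on average the two forming bonds stand at 25% of their change in bond order. As to where the saddle point lies on the path, the blind forecast that the transition state would be early holds: the saddle point is early.

Only now do we need energies, and their convention must be stated: what follows is electronic energy at ωB97M-V/def2-TZVP on geometries from B3LYP-D3(BJ)/def2-SVP in the gas phase wherever nothing else is named, with each barrier counted from the complex of the two partners. At the far end of the path the calculation finds a -43.9 kcal/mol reaction energy in electronic energy between the minima at the two ends of the path at ωB97M-V/def2-TZVP//B3LYP-D3(BJ)/def2-SVP in the gas phase. The height of the climb depends on the method applied to the same structures: keeping the structures of the saddle point and of the minima on both sides as B3LYP-D3(BJ)/def2-SVP gave them, the barrier in electronic energy above the complex of the two partners in the gas phase is 19.3 kcal/mol at B3LYP-D3(BJ)/def2-SVP, 18.9 kcal/mol at B3LYP/6-31G(d), 23.5 kcal/mol at M06-2X/6-31G(d), 26.2 kcal/mol at M06-2X/def2-TZVP and 25.7 kcal/mol at ωB97M-V/def2-TZVP. Concerning that last value, the blind forecast of 25.0 kcal/mol for the barrier in electronic energy above the complex of the two partners at ωB97M-V/def2-TZVP//B3LYP-D3(BJ)/def2-SVP in the gas phase was 0.7 kcal/mol too low, which counts as a hit.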